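Methoxy member: `N#C[C:3]#[N+:7][O-:4].CO[C:5]1=[CH:8]CCC1=O>>CO[C@@:5]12C(=O)CC[C@@H:8]1[C:3](C#N)=[N:7][O:4]2`. Methyl member: `N#C[C:3]#[N+:7][O-:4].C[C:5]1=[CH:8]CCC1=O>>C[C@@:5]12C(=O)CC[C@@H:8]1[C:3](C#N)=[N:7][O:4]2`. Taken from left to right as drawn, each of the two reactions is a 1,3-dipolar cycloaddition of a nitrile oxide to an alkene.

Same in both: the left-hand side holds one nitrile oxide, with a cyano group on C3 and the chain C3, N7, O4, carrying a positive formal charge on N7 and a negative one on O4. Its partner is a five-membered ring ketone with a C8-C5 double bond; C5 sits right beside the carbonyl carbon, and C8 carries a hydrogen.

The right-hand side of each reaction is a single molecule with two rings sharing the C8-C5 bond: the original carbocycle and a new ring of five atoms, C3, N7, O4, C5 and C8. New bonds: C3-C8 forms, and O4-C5 forms. No bond is lost outright. C8-C5 drops to a single bond, C3-N7 is drawn triple on the left and double on the right, and the formal charges on N7 and O4 are gone.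

The one group that changes sits on C5: a methoxy group, bonded through its oxygen, in the methoxy member, and a methyl group in the methyl member. On both sides of each reaction it stands directly on C5, an atom whose bonds change. On the right, C5 also bears O4, C8 and the carbonyl carbon.

Neither the kind of energy nor the medium changes: each number is an electronic reaction energy in the gas phase; either member's reaction energy is a difference between the separate, relaxed molecules of the two sides: right-hand side less left-hand side; lower means more negative or less positive, and a lower member is named only where the two differ by more than 1.0 kcal/mol; structures are not part of the comparison: reactants and products are those optimised at B3LYP-D3(BJ)/def2-SVP for both levels.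

At B3LYP-D3(BJ)/def2-SVP the reaction energy of the methoxy member is -38.6 kcal/mol and that of the methyl member -36.4 kcal/mol; the two differ by 2.2 kcal/mol, with the methoxy member the lower.

At B3LYP-D3(BJ)/def2-TZVP the methoxy member shows a reaction energy of -34.2 kcal/mol, the methyl member one of -32.8 kcal/mol, so that the methoxy member lies 1.4 kcal/mol lower.

The methyl member's reaction energy less the methoxy member's equals the energy of an exchange on paper, in which the methyl member's reaction runs forwards and the methoxy member's backwards.

The shifts from B3LYP-D3(BJ)/def2-SVP to B3LYP-D3(BJ)/def2-TZVP are +4.4 kcal/mol (the methoxy member) and +3.6 kcal/mol (the methyl member); with its sign, the difference is +2.2 kcal/mol before and +1.4 kcal/mol after the change, 0.8 kcal/mol apart.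

For this class the count runs over 935 pairs, which draw on 1,017 reactions: the median shift of a reaction energy is 4.4 kcal/mol in size, the median change of a difference 0.5 kcal/mol; eight in ten differences change by 0.9 kcal/mol or less; a lower member is named at B3LYP-D3(BJ)/def2-SVP in 676 pairs; at B3LYP-D3(BJ)/def2-TZVP that member stays lower in 591, gives way in none, and the call is too close in 85; the pairs counted for the class include this pair.

In the case of one more pair from this class, the difference at B3LYP-D3(BJ)/def2-SVP serves as the estimate at B3LYP-D3(BJ)/def2-TZVP, to within 0.9 kcal/mol eight times out of ten; the lower member stays the lower in 591 of 676 pairs that can be ranked; single reaction energies are shifted at least twice as much, 4.4 kcal/mol against 0.5 kcal/mol in the median; agreement between the two settings is counted; the accuracy of either level is a separate matter.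

In this pair the difference changes by 0.8 kcal/mol, within the rule's 0.9 kcal/mol; the ranking is the same both times: the methoxy member lies lower at B3LYP-D3(BJ)/def2-SVP and at B3LYP-D3(BJ)/def2-TZVP.

How often such an estimate holds was counted on some computed cases of the class; for further cases it may hold less often.

On the same geometries the more reliable ωB97M-V/def2-TZVP gives reaction energies of -48.9 kcal/mol for the methoxy member and -46.8 kcal/mol for the methyl member.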